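What has to happen in the step `C1CC1[S-:4].C[S:8][S:6]c1ccc(C(F)(F)F)cc1>>FC(F)(F)c1ccc([S:6][S:4]C2CC2)cc1.C[S-:8]`, what does its transition state look like, and how high is its barrier? S4-S6 has to form and S6-S8 has to break; these are the only two bonds that change. Partner A is `[S-:4]C1CC1`, which bears S4, and partner B is `C[S:8][S:6]c1ccc(C(F)(F)F)cc1`, which bears S6 and S8. S4 bears the formal negative charge and is bonded to one carbon of a three-membered ring. S6 is bonded to S8 and to a benzene ring, which carries a trifluoromethyl group para to S6. S8 is bonded to S6 and to a methyl group. On the product side S6 keeps its ring and is bonded to S4, and S8, with its methyl group, carries the formal negative charge. The step drawn here, read from left to right, is a thiol-disulfide exchange, in which a thiolate attacks one sulfur of a disulfide and the other sulfur leaves as a thiolate. This calculation treats one thiolate anion and one disulfide in a continuum model of the solvent, with no explicit solvent molecule and with no thiol or added base.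

How long are the two bonds at the transition state? The optimised structure has lengths of 2.46 Å for S4-S6 and 2.55 Å for S6-S8 at the transition state. For comparison, the two ends of the path have S6-S8 measuring 2.16 Å at the reactant end of the path and S4-S6 measuring 2.18 Å at the product end of the path. The saddle point is characterised by a single imaginary frequency of 84i cm-1. By bond order is meant the Wiberg bond order in the IAO basis, by charge the IAO charge, at B3LYP-D3(BJ)/ma-def2-SVP (with p functions on hydrogen). How far has each bond changed, and has one of them come further than the other? There the structure carries a bond order of 0.51 for S4-S6 at the transition state and a bond order of 0.43 for S6-S8. S4-S6 has made 55% of its change in bond order, and S6-S8 has made 58% of its change in bond order. S6-S8 and S4-S6 are about equally far along at the transition state. Where does the saddle point lie between the two sides? The saddle point is central.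

Which partner gives electrons to the other? The gap from the HOMO of partner B to the LUMO of partner A at B3LYP-D3(BJ)/ma-def2-SVP (with p functions on hydrogen), 7.1 eV, is larger than the gap from the HOMO of partner A to the LUMO of partner B at B3LYP-D3(BJ)/ma-def2-SVP (with p functions on hydrogen), 3.6 eV. Partner A has given up 0.59 e of charge at the transition state, and partner B has taken up 0.59 e of charge at the transition state.

What does it cost, in electronic energy, to bend each partner into shape? Unless the sentence names something else, read every energy as electronic energy at M06-2X/def2-TZVP on geometries from B3LYP-D3(BJ)/ma-def2-SVP (with p functions on hydrogen) in a conductor-like polarizable continuum model of water and every barrier as measured from the separated molecules; the geometries were optimised in that medium too. The electronic distortion energy of partner A at B3LYP-D3(BJ)/ma-def2-SVP (with p functions on hydrogen) in a conductor-like polarizable continuum model of water, 0.4 kcal/mol, is smaller than that of partner B, 18.1 kcal/mol. Set against those costs is an electronic interaction energy of -21.5 kcal/mol between the two distorted partners at the transition state at B3LYP-D3(BJ)/ma-def2-SVP (with p functions on hydrogen) in a conductor-like polarizable continuum model of water.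

How high is the barrier? In the calculation, keeping the structures of the saddle point and of the minima on both sides as B3LYP-D3(BJ)/ma-def2-SVP (with p functions on hydrogen) gave them, the barrier in electronic energy above the separated molecules in a conductor-like polarizable continuum model of water is 6.3 kcal/mol at ωB97M-V/def2-TZVP, 7.7 kcal/mol at ωB97X-D/def2-TZVP and 5.5 kcal/mol at M06-2X/def2-TZVP. Where does the step end, relative to the separated reactants? The calculation places its end at a reaction energy of 1.1 kcal/mol in electronic energy between the separate, relaxed molecules of the two sides at M06-2X/def2-TZVP//B3LYP-D3(BJ)/ma-def2-SVP (with p functions on hydrogen) in a conductor-like polarizable continuum model of water.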